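`COC[C:5](COC)=[CH:9][CH2:7][N:4]=[N+:6]=[N-:2]`

Reading the drawing, reacting atoms first: C5 carries two methoxymethyl groups, C9 one hydrogen, C7 two hydrogens, and C7 also holds the azide chain through N4, with N6 in the middle and N2 at the far end: `COC[C:5](COC)=[CH:9][CH2:7][N:4]=[N+:6]=[N-:2]>>COC[C:5](COC)([CH:9]=[CH2:7])[N:2]=[N+:6]=[N-:4]`.

The step drawn here, read from left to right, is a [3,3]-sigmatropic shift of an allylic azide (Winstein rearrangement).

The left side is an open-chain allylic azide: C5 is double-bonded to C9, C9 is singly bonded to C7, and the azide hangs on the methylene carbon C7. The formal charges are plus on N6 and minus on the terminal N2. The right side is an isomer of it. C5 is a saturated carbon there, with the azide on it beside its two methoxymethyl groups, and C9 and C7 make up a vinyl group with C7 as the terminal methylene. The new bond is N2-C5, joining the far end of the azide to the far end of the allyl unit. The bond that is gone is N4-C7. C7-C9 rises to a double bond and C9-C5 drops to a single bond. The azide is attached by its opposite end on the product side: N2 is the nitrogen on carbon, and N4 is the terminal atom with the formal minus charge.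

The comparison is of electronic energies in the gas phase; one set of geometries, optimised at B3LYP-D3(BJ)/def2-SVP, serves both levels; each reaction energy is taken between the reactant and the product, each at its lowest located minimum.

For this step the calculation gives a reaction energy of -0.9 kcal/mol at M06-2X/def2-TZVP and of -1.4 kcal/mol at ωB97M-V/def2-TZVP; that is a shift of -0.5 kcal/mol.

For this class (108 counted steps), the median shift is -0.7 kcal/mol, with eight of ten between -1.0 kcal/mol and -0.1 kcal/mol; among those counted, this step lies inside that span.

For a further step of this class, the reaction energy at ωB97M-V/def2-TZVP is estimated as the one at M06-2X/def2-TZVP less 0.7 kcal/mol, with a margin of 0.6 kcal/mol (how far the span above reaches from its median); the margin tells how well the one level can stand in for the other in this class, not how accurate either is.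

On this step: -0.9 kcal/mol less 0.7 kcal/mol gives -1.6 kcal/mol; at ωB97M-V/def2-TZVP the calculation gives -1.4 kcal/mol, a gap of 0.2 kcal/mol, inside the margin.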